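`CO[B:8](OC)[CH2:4][C:7]#[C:9]c1ncco1.C[CH:2]=[O:3]`

Six atoms make up the ring in which the bonds change: B8, C4, C7, C9, C2 and O3, read around the ring in that order. The reaction as drawn is `CO[B:8](OC)[CH2:4][C:7]#[C:9]c1ncco1.C[CH:2]=[O:3]>>CO[B:8](OC)[O:3][C@H:2](C)[C:9](c1ncco1)=[C:7]=[CH2:4]`. As drawn, from left to right, this step is a propargylboration of an aldehyde, in which the far end of the triple bond takes the carbonyl carbon over a ring of six.

In the first partner, B8 carries two methoxy groups and the methylene carbon C4. C4 is bonded to C7, and C7 and C9 share the triple bond. C9 bears a five-membered ring with one nitrogen and one oxygen atom, and this ring stays intact from one side of the equation to the other. In the second partner, C2 carries a methyl group and one hydrogen and is doubly bonded to O3. Two bonds form, C9-C2 and B8-O3, and one breaks, C4-B8. B8 thus exchanges C4 for O3. As drawn, O3-C2 drops to a single bond, C7-C4 rises to a double bond, and C9-C7 goes from a triple to a double bond. On the right-hand side, C7 is doubly bonded to both C4 and C9, and C4 is a methylene end. C2 there bears O3, C9, the methyl group and one hydrogen. The methoxy groups on B8 are drawn alike on both sides.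

For the energies along the way, barriers are counted from the complex of the two partners; unless something else is named they are given in electronic energy, in the gas phase, at B3LYP-D3(BJ)/def2-SVP. By bond order is meant the Wiberg bond order in the IAO basis, by charge the IAO charge.

The atoms to look at on the climb are B8 and O3, and across the ring C9 and C2: at 25% of the stretch of the path in which the bonds change the electronic energy at B3LYP-D3(BJ)/def2-SVP in the gas phase is 8.5 kcal/mol above the complex of the two partners, with C9-C2 at 2.71 Å (bond order 0.04), B8-O3 at 1.84 Å (0.40), C4-B8 at 1.65 Å (0.82). Do the two bonds at B8 change together or one after the other? Along the path C4-B8 lags behind B8-O3. Across the ring, along the path C9-C2 and C4-B8 change together. The path has a single stage.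

Where does the transition state lie? The transition state comes at 56% of the stretch of the path in which the bonds change. Judged by how far the bond changes have come at the transition state, 41% on average (under 40% early, over 60% late), the transition state is central; the per cent of the stretch says where it lies on the way, which is another measure. How high does it stand? The calculation gives a barrier of 13.2 kcal/mol in electronic energy above the complex of the two partners at B3LYP-D3(BJ)/def2-SVP in the gas phase. Beside it stands a barrier of 15.6 kcal/mol in electronic energy above the complex of the two partners at ωB97M-V/def2-TZVP//B3LYP-D3(BJ)/def2-SVP in the gas phase. Which has come further at that saddle point, B8-O3 or C9-C2? At the transition state, C9-C2 is less advanced than B8-O3. And B8-O3 or C4-B8? At the transition state, C4-B8 is less advanced than B8-O3. The bonds at C2, B8 and C4 are the ones to read at this point: at 56% of the stretch of the path in which the bonds change the electronic energy at B3LYP-D3(BJ)/def2-SVP in the gas phase is 13.2 kcal/mol above the complex of the two partners, with C9-C2 at 2.21 Å (bond order 0.28), B8-O3 at 1.55 Å (0.71), C4-B8 at 1.79 Å (0.62).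

The point at 56% of that stretch is not the path's end: its energy stands 47.6 kcal/mol above the minimum at the product end of the path. The whole path carries a reaction energy of -34.4 kcal/mol in electronic energy between the minima at the two ends of the path at B3LYP-D3(BJ)/def2-SVP in the gas phase.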